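`C1COC([C@@H:5]([CH:1]=[CH2:2])[S:4][C:8]#[N:6])O1`

A: As drawn, C5 carries the dioxolane ring, the vinyl group C1-C2 and the sulfur S4, and S4 carries the cyano group C8-N6. The step is `C1COC([C@@H:5]([CH:1]=[CH2:2])[S:4][C:8]#[N:6])O1>>C1COC(/[CH:5]=[CH:1]/[CH2:2][N:6]=[C:8]=[S:4])O1`.

B: Which bonds change?

A: N6-C2 forms and S4-C5 breaks. C1-C2 drops to a single bond, C8-N6 drops to a double bond, C5-C1 rises to a double bond, and C8-S4 rises to a double bond. The reacting atoms make a ring of six atoms at the transition state. As drawn, from left to right, this step is a [3,3]-sigmatropic rearrangement of an allylic cyanate or thiocyanate to an isocyanate or isothiocyanate.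

B: What would one expect for the barrier from the structures alone?

A: The forecaster reasoned that the secondary allylic carbon C5 could carry partial positive character. It reasoned that the two oxygens of the dioxolane ring should offset that help. The forecaster concluded that the barrier should be neither strongly lowered nor raised by these groups.

B: And for the energy of the whole step?

A: The forecaster argued that the cumulated bonds of the isothiocyanate should be stronger in sum than those of the thiocyanate. It expected a further gain from the terminal alkene becoming an internal one. The forecaster judged the step to be clearly downhill.

B: How high is the saddle point?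

A: What follows is electronic energy at ωB97M-V/def2-TZVP on geometries from B3LYP-D3(BJ)/def2-SVP in the gas phase, with each barrier counted from the reactant at its lowest located minimum, wherever nothing else is named. The calculation finds a 25.5 kcal/mol barrier above the reactant at its lowest located minimum, in electronic energy at ωB97M-V/def2-TZVP//B3LYP-D3(BJ)/def2-SVP in the gas phase. The blind forecast of 24.0 kcal/mol for the barrier in electronic energy above the reactant at its lowest located minimum at ωB97M-V/def2-TZVP//B3LYP-D3(BJ)/def2-SVP in the gas phase proved 1.5 kcal/mol too low, which counts as a hit.

B: What comes first beside that bare electronic value?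

A: Zero-point energy is the vibrational energy that a molecule keeps even in its lowest state. That kind of energy gives a 25.3 kcal/mol barrier above the reactant at its lowest located minimum, in electronic energy with zero-point energy at ωB97M-V/def2-TZVP//B3LYP-D3(BJ)/def2-SVP in the gas phase. Next comes a 24.7 kcal/mol barrier above the reactant at its lowest located minimum, in enthalpy at ωB97M-V/def2-TZVP//B3LYP-D3(BJ)/def2-SVP in the gas phase.

B: And free energy?

A: The harmonic treatment gives a 26.6 kcal/mol barrier above the reactant at its lowest located minimum, in free energy (harmonic, 1 atm) at ωB97M-V/def2-TZVP//B3LYP-D3(BJ)/def2-SVP in the gas phase. Treating the low modes after Grimme brings a 26.1 kcal/mol barrier above the reactant at its lowest located minimum, in free energy (low modes after Grimme, 1 atm) at ωB97M-V/def2-TZVP//B3LYP-D3(BJ)/def2-SVP in the gas phase.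

B: The standard state?

A: One entry is a 26.6 kcal/mol barrier above the reactant at its lowest located minimum, in free energy (harmonic, 1 M) at ωB97M-V/def2-TZVP//B3LYP-D3(BJ)/def2-SVP in the gas phase. Its partner is a 26.1 kcal/mol barrier above the reactant at its lowest located minimum, in free energy (low modes after Grimme, 1 M) at ωB97M-V/def2-TZVP//B3LYP-D3(BJ)/def2-SVP in the gas phase.

B: From where else can the count start?

A: The path has its own end as a zero, and there the calculation has a 25.5 kcal/mol barrier above the minimum at the reactant end of the path, in electronic energy at ωB97M-V/def2-TZVP//B3LYP-D3(BJ)/def2-SVP in the gas phase.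

B: Where does the step lead?

A: The path has a reaction energy that comes to -4.0 kcal/mol between the minima at the two ends of the path, in electronic energy at ωB97M-V/def2-TZVP//B3LYP-D3(BJ)/def2-SVP in the gas phase. The step has a reaction energy that comes to -4.3 kcal/mol between the reactant and the product, each at its lowest located minimum, in electronic energy at ωB97M-V/def2-TZVP//B3LYP-D3(BJ)/def2-SVP in the gas phase. The calculation also holds a reaction energy that comes to -11.4 kcal/mol between the minima at the two ends of the path, in electronic energy at B3LYP-D3(BJ)/def2-SVP in the gas phase. The blind forecast of -12.0 kcal/mol for the reaction energy in electronic energy between the reactant and the product, each at its lowest located minimum at ωB97M-V/def2-TZVP//B3LYP-D3(BJ)/def2-SVP in the gas phase proved 7.7 kcal/mol too low.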